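Two bonds concern us on the board, in `C[Si](C)(C)c1cccc[c:9]1[O:1][C:4](C)=[S:2]>>C[Si](C)(C)c1cccc[c:9]1[S:2][C:4](C)=[O:1]`: C9-S2 forms and C9-O1 breaks. C9 is the ring carbon that carries O1 on the left and S2 on the right, and the trimethylsilyl group stands on its neighbour in the ring. At C4 the drawing changes as well: O1-C4 rises to a double bond and C4-S2 drops to a single bond, while the methyl group stays on C4. As drawn, from left to right, this step is a 1,3 shift of an aryl group from oxygen to sulfur in O-aryl thiono compounds. We have two structures and one saddle point between them. How high is that saddle point? What becomes of its height when we change the kind of energy that we quote? And from which minimum do we start counting?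

Let us fix our terms: unless something else is named, an energy here is an electronic energy at ωB97M-V/def2-TZVP on geometries from B3LYP-D3(BJ)/def2-SVP in the gas phase and a barrier is counted from the reactant at its lowest located minimum. For the bare electronic energy, the calculation gives a 43.9 kcal/mol barrier at ωB97M-V/def2-TZVP//B3LYP-D3(BJ)/def2-SVP in the gas phase, in electronic energy, above the reactant at its lowest located minimum.

Now we walk through the kinds of energy, one at a time. Zero-point energy comes in next, and the board now carries a 42.3 kcal/mol barrier at ωB97M-V/def2-TZVP//B3LYP-D3(BJ)/def2-SVP in the gas phase, in electronic energy with zero-point energy, above the reactant at its lowest located minimum. Beside it we note that the barrier, counted from the reactant at its lowest located minimum, falls by 1.6 kcal/mol when electronic energy with zero-point energy takes the place of electronic energy at B3LYP-D3(BJ)/def2-SVP in the gas phase.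

The enthalpy of activation is the enthalpy of the transition state minus the enthalpy of the reactant. For this step we write down a 42.2 kcal/mol barrier at ωB97M-V/def2-TZVP//B3LYP-D3(BJ)/def2-SVP in the gas phase, in enthalpy, above the reactant at its lowest located minimum. Here too we note that the barrier, counted from the reactant at its lowest located minimum, falls by 1.7 kcal/mol when enthalpy takes the place of electronic energy at B3LYP-D3(BJ)/def2-SVP in the gas phase.

Free energy in the harmonic treatment is our next entry, with a 42.9 kcal/mol barrier at ωB97M-V/def2-TZVP//B3LYP-D3(BJ)/def2-SVP in the gas phase, in free energy (harmonic, 1 atm), above the reactant at its lowest located minimum. Beside it, the barrier, counted from the reactant at its lowest located minimum, moves by 1.0 kcal/mol when free energy (harmonic, 1 atm) takes the place of electronic energy at B3LYP-D3(BJ)/def2-SVP in the gas phase: the two values count as about the same. Then we change the standard state and write a 42.9 kcal/mol barrier at ωB97M-V/def2-TZVP//B3LYP-D3(BJ)/def2-SVP in the gas phase, in free energy (harmonic, 1 M), above the reactant at its lowest located minimum. Now the low modes: treated after Grimme, they give a 42.5 kcal/mol barrier at ωB97M-V/def2-TZVP//B3LYP-D3(BJ)/def2-SVP in the gas phase, in free energy (low modes after Grimme, 1 atm), above the reactant at its lowest located minimum. With that treatment in the other standard state, we arrive at a 42.5 kcal/mol barrier at ωB97M-V/def2-TZVP//B3LYP-D3(BJ)/def2-SVP in the gas phase, in free energy (low modes after Grimme, 1 M), above the reactant at its lowest located minimum.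

Back in electronic energy, where does the count begin? Here one molecule goes to one molecule, so no separated partners enter. Up to now our zero has been the reactant at its lowest located minimum. The path has a minimum of its own at its reactant end, and the calculation puts a 43.2 kcal/mol barrier at ωB97M-V/def2-TZVP//B3LYP-D3(BJ)/def2-SVP in the gas phase, in electronic energy, above the minimum at the reactant end of the path.

Where does the step lead? The path shows a reaction energy of -10.1 kcal/mol at B3LYP-D3(BJ)/def2-SVP in the gas phase, in electronic energy, between the minima at the two ends of the path. The step has a reaction energy of -11.0 kcal/mol at ωB97M-V/def2-TZVP//B3LYP-D3(BJ)/def2-SVP in the gas phase, in electronic energy, between the minima at the two ends of the path.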